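Student: Given `FC(F)[C:3](C(F)F)=[O+:9][O-:5].CCCC[OH:4]>>CCCC[O:4][C:3](C(F)F)(C(F)F)[O:9][OH:5]`, which bonds change at the saddle point, and how high is the barrier of this step?

Tutor: Begin with the frontier orbitals, and with the names of the two molecules: partner A is `[O-:5][O+:9]=[C:3](C(F)F)C(F)F`, which bears C3, O5 and O9, and partner B is `CCCC[OH:4]`, which bears O4 and H4. Partner B brings the HOMO of partner B at -7.3 eV at B3LYP-D3(BJ)/def2-SVP, and partner A brings the LUMO of partner A at -3.6 eV at B3LYP-D3(BJ)/def2-SVP. For the opposite pairing, partner A has the HOMO of partner A at -7.6 eV at B3LYP-D3(BJ)/def2-SVP and partner B has the LUMO of partner B at 1.3 eV at B3LYP-D3(BJ)/def2-SVP. The gap from the HOMO of partner B to the LUMO of partner A at B3LYP-D3(BJ)/def2-SVP, 3.7 eV, is smaller than the gap from the HOMO of partner A to the LUMO of partner B at B3LYP-D3(BJ)/def2-SVP, 8.9 eV.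

As drawn, from left to right, this step is an addition of the O-H bond of a single water or alcohol molecule across a carbonyl oxide, computed in the gas phase.

Now read the drawing. C3 carries two difluoromethyl groups and is double-bonded to O9, which bears a formal plus charge. O9 holds O5, which bears a formal minus charge. On the other side, O4 carries H4 and a straight butyl chain. Two bonds form, C3-O4 and O5-H4, and O4-H4 breaks. C3-O9 drops to a single bond. That leaves several open questions. Does charge really pass between the partners on the way to the saddle point, and in which direction? How far has each bond come there?

By bond order is meant the Wiberg bond order in the IAO basis, by charge the IAO charge, at B3LYP-D3(BJ)/def2-SVP. Partner B has given up 0.11 e of charge at the transition state, and partner A has taken up 0.11 e of charge at the transition state.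

Turn to the geometry. The optimised saddle point has lengths of 2.09 Å for C3-O4 and 1.68 Å for O5-H4 and 1.01 Å for O4-H4 at the transition state. In bond order, it shows a C3-O4 bond order of 0.26, an O5-H4 bond order of 0.16 and an O4-H4 bond order of 0.71. On average the three forming and breaking bonds stand at 16% of their change in bond order. What about the hydrogen in transit between its two oxygens? At the transition state, O5-H4 and O4-H4 are about equally far along. And where does the structure lie between the two ends of the path? This is an early transition state.

Which atoms move along the path across the saddle point? The structure has a single imaginary frequency of 151i cm-1. Of the stretching of the three forming and breaking bonds in the imaginary mode, C3-O4 makes up 50%. Of the stretching of the three forming and breaking bonds in the imaginary mode, O5-H4 makes up 48%.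

Energies come next, and here the level is ωB97M-V/def2-TZVP//B3LYP-D3(BJ)/def2-SVP in the gas phase, energies are told in free energy (low modes after Grimme, 1 atm) and a barrier is measured from the separated molecules, save where something else is named. What does it cost to bend each partner into shape? The electronic distortion energy of partner B at B3LYP-D3(BJ)/def2-SVP in the gas phase, 1.6 kcal/mol, is smaller than that of partner A, 11.3 kcal/mol. Set against that cost stands an electronic interaction energy of -25.7 kcal/mol between the two distorted partners at the transition state at B3LYP-D3(BJ)/def2-SVP in the gas phase.

How high is the step, then? The calculation gives a 6.0 kcal/mol barrier above the separated molecules, in free energy (low modes after Grimme, 1 atm) at ωB97M-V/def2-TZVP//B3LYP-D3(BJ)/def2-SVP in the gas phase.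

And where does it end? The step closes with a -41.3 kcal/mol reaction energy between the separate, relaxed molecules of the two sides, in free energy (low modes after Grimme, 1 atm) at ωB97M-V/def2-TZVP//B3LYP-D3(BJ)/def2-SVP in the gas phase.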